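`CC(=O)[N-:7]/[N+:1](C)=[N:4]/C(F)F.CO[C:8]#[CH:3]>>CO[C:8]1=[CH:3][N:7](C(C)=O)[N:1](C)[N:4]1C(F)F`

`CC(=O)[N-:7]/[N+:1](C)=[N:4]/C(F)F.FC(F)(F)[C:8]#[CH:3]>>CC(=O)[N:7]1[N:1](C)[N:4](C(F)F)[C:8](C(F)(F)F)=[CH:3]1`

The pair shown is made of two reactions of a single class: from left to right as drawn, a 1,3-dipolar cycloaddition of an azimine to an alkyne each time.

The methoxy member and the trifluoromethyl member share one left-hand molecule, the azimine `CC(=O)[N-:7]/[N+:1](C)=[N:4]/C(F)F`. In it, N7 bears an acetyl group and a formal negative charge, N1 bears a methyl group and a formal positive charge, and N4, joined to N1 by a double bond, bears a difluoromethyl group. Its partner on the left-hand side of each reaction is an alkyne with a hydrogen on C3. The right-hand side of each reaction is a single molecule with a ring of five atoms, running C8, C3, N7, N1, N4 and back to C8.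

In both members, N4-C8 and N7-C3 are new bonds. N4-N1 drops to a single bond. C8-C3, a triple bond on the left-hand side, is a double bond on the right-hand side. No link between two atoms is gone, and the formal charges on N7 and N1 are absent from the right-hand side.

The one group that is changed stands on C8: a methoxy group, bound through its oxygen, in the methoxy member, and a trifluoromethyl group, bound through its carbon, in the trifluoromethyl member. On each side the group is bonded directly to C8, an atom whose bonds change. On the left-hand side C8 is an alkyne carbon, and on the right-hand side it is a ring carbon bonded to N4 and C3.

Two reaction energies within 1.0 kcal/mol of each other are too close to call; otherwise the more negative one is named as the lower; either member's reaction energy is a difference between the separate, relaxed molecules of the two sides: right-hand side less left-hand side; only the medium changes; the reaction energies stay electronic and at B3LYP-D3(BJ)/def2-SVP; in the solvent model no structure is relaxed again: reactants and products stand as optimised in the gas phase.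

The methoxy member's reaction energy in the gas phase amounts to -75.1 kcal/mol, the trifluoromethyl member's to -76.4 kcal/mol; the two differ by 1.3 kcal/mol, with the trifluoromethyl member the lower.

In a conductor-like polarizable continuum model of toluene, -73.3 kcal/mol is computed as the reaction energy of the methoxy member, -74.4 kcal/mol as that of the trifluoromethyl member, so that the trifluoromethyl member lies 1.1 kcal/mol lower.

Subtracting the methoxy member's reaction energy from the trifluoromethyl member's gives the energy of a formal exchange: the trifluoromethyl member's reaction forwards, the methoxy member's backwards.

The step from the gas phase to the conductor-like model of toluene changes the reaction energy of the methoxy member by +1.8 kcal/mol and that of the trifluoromethyl member by +2.0 kcal/mol; with its sign, the difference is -1.3 kcal/mol before and -1.1 kcal/mol after the change, 0.2 kcal/mol apart.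

Within the class (570 counted pairs from 377 reactions), 0.8 kcal/mol is the median size of a difference's change, 3.7 kcal/mol that of a reaction energy's shift; in eight pairs out of ten the change is 1.7 kcal/mol or less; ranking is possible in the gas phase for 447 pairs: in the conductor-like model of toluene the ranking comes out the same in 423, opposite in none, too close to call in 24; this pair is part of that count.

If the pair is a new one of this class, take the difference as it stands in the gas phase and use that value in the conductor-like model of toluene: eight pairs out of ten stay within 1.7 kcal/mol; in 423 of the 447 ranked pairs the lower member stays the same; the 0.8 kcal/mol of a difference compares with 3.7 kcal/mol for a reaction energy on its own: at least double; what is measured is the change of medium, not the error of the continuum model.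

For this pair the rule is off by 0.2 kcal/mol, a miss within the 1.7 kcal/mol that covers eight pairs in ten; the trifluoromethyl member stays the lower member, in the gas phase and in the conductor-like model of toluene.

How often such an estimate holds was counted on some computed cases of the class; for further cases it may hold less often.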